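The forecaster had the drawn structures before it, along with the bonds that change, the level and the medium. It had no number from any calculation. The drawing is this: `Clc1ccc([C:6]#[N+:3][S-:1])cc1.c1coc([C:4]#[CH:5])n1>>Clc1ccc(-[c:6]2[n:3][s:1][c:4](-c3ncco3)[cH:5]2)cc1`.

The step drawn here, read from left to right, is a 1,3-dipolar cycloaddition of a nitrile sulfide to an alkyne.

Partner A is `[S-:1][N+:3]#[C:6]c1ccc(Cl)cc1`, which bears S1, N3 and C6, and partner B is `[CH:5]#[C:4]c1ncco1`, which bears C4 and C5. In partner A, S1 carries a formal negative charge and N3 a formal positive one, and N3 is triple-bonded to C6, which bears the chlorophenyl ring. In partner B, C4 and C5 are joined by a triple bond; C4 bears the oxazole ring and C5 bears the hydrogen. The two new bonds are C6-C5 and S1-C4. The product has a new five-membered ring, an isothiazole.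

What height should the barrier have? To the forecaster the alkyne would be only mildly activated by the oxazole ring, and the chlorophenyl group would be a mild acceptor as well. The forecaster concluded that neither partner would strongly polarize the other, and that the reaction should run fairly readily with a barrier still to pass.

What lengths should the two new bonds have at the saddle point? The forecaster reasoned that two small carbon atoms with good overlap should meet at the closer range. It expected the sulfur-carbon contact to stand at the greater distance, since the sulfur atom would bring a larger radius and softer, more diffuse orbitals.

Where should the saddle point lie along the path? The forecaster reasoned that making the isothiazole ring would release a great deal of energy, and that the transition state should therefore be early.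

Now the calculation, and the geometry comes ahead of any energy. The path runs in one stage. The optimised structure has C6-C5 measuring 2.40 Å at the transition state. The forecast of 2.20 Å for C6-C5 was 0.20 Å too short. On the sulfur side, the same structure has S1-C4 measuring 2.68 Å. The forecast of 2.50 Å for S1-C4 was 0.18 Å too short. For scale, the finished ring has C6-C5 measuring 1.43 Å at the product end of the path and S1-C4 measuring 1.74 Å.

How far have the bonds come in electronic terms? For this question, by bond order is meant the Wiberg bond order in the IAO basis, by charge the IAO charge, at B3LYP-D3(BJ)/def2-SVP. The new bonds show a C6-C5 bond order of 0.19 at the transition state and an S1-C4 bond order of 0.20, while the multiple bonds of the partners show a C6-N3 bond order of 2.17 and a C5-C4 bond order of 2.57. C6-C5 has made 15% of its change in bond order, and S1-C4 has made 17% of its change in bond order. On average the two forming bonds stand at 16% of their change in bond order. S1-C4 and C6-C5 are about equally far along at the transition state. The blind forecast that the transition state would be early holds: the transition state is early.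

What does the climb cost? For all the energies from here on, barriers are counted from the complex of the two partners; unless something else is named they are given in electronic energy with zero-point energy, in the gas phase, at ωB97M-V/def2-TZVP//B3LYP-D3(BJ)/def2-SVP. On the frontier orbitals, the gap from the HOMO of partner A to the LUMO of partner B at B3LYP-D3(BJ)/def2-SVP, 4.5 eV, and the gap from the HOMO of partner B to the LUMO of partner A at B3LYP-D3(BJ)/def2-SVP, 4.7 eV, are about the same. A first look at the cost comes from splitting it into what each partner pays and what the two regain from each other: the 10.6 kcal/mol of electronic energy to distort partner A, the 6.8 kcal/mol of electronic energy to distort partner B and the electronic interaction energy of -12.4 kcal/mol between them add up to the barrier of 5.0 kcal/mol in electronic energy above the separated molecules at B3LYP-D3(BJ)/def2-SVP in the gas phase. Over the whole step, the calculation gives a -80.8 kcal/mol reaction energy in electronic energy with zero-point energy between the minima at the two ends of the path at ωB97M-V/def2-TZVP//B3LYP-D3(BJ)/def2-SVP in the gas phase. The climb itself comes out as a barrier of 15.6 kcal/mol in electronic energy with zero-point energy above the complex of the two partners at ωB97M-V/def2-TZVP//B3LYP-D3(BJ)/def2-SVP in the gas phase. The blind forecast of 15.0 kcal/mol for the barrier in electronic energy with zero-point energy above the complex of the two partners at ωB97M-V/def2-TZVP//B3LYP-D3(BJ)/def2-SVP in the gas phase was 0.6 kcal/mol too low, which counts as a hit.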